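The bonds to be made and broken carry their atom labels in the reaction as drawn, `FC(F)[C:7]#[N+:2][S-:1].C[C:5](C)=[CH:3]c1ccoc1>>C[C:5]1(C)[C:7](C(F)F)=[N:2][S:1][C@H:3]1c1ccoc1`. As drawn, from left to right, this step is a 1,3-dipolar cycloaddition of a nitrile sulfide to an alkene.

The left-hand partner, `FC(F)[C:7]#[N+:2][S-:1]`, is an open chain of S1, N2 and C7. S1 carries a formal negative charge, N2 a formal positive charge, and N2 is joined to C7 by a triple bond. C7 bears a difluoromethyl group, whose carbon holds two fluorines and one hydrogen and lies outside the bond changes. The right-hand partner, `C[C:5](C)=[CH:3]c1ccoc1`, has its double bond between C5 and C3. C5 bears two methyl groups. C3 bears one hydrogen and a furan ring, attached through a ring carbon that has no bond to the ring oxygen.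

Two bonds form. C7-C5 joins the carbon end of the chain to the alkene carbon with the two methyl groups, and S1-C3 joins the sulfur end to the alkene carbon with the furan ring. Neither partner loses an atom or a group. C7-N2 drops to a double bond, and C5-C3 drops to a single bond. The product, `C[C:5]1(C)[C:7](C(F)F)=[N:2][S:1][C@H:3]1c1ccoc1`, has a new ring of five atoms: S1, N2, C7, C5 and C3. Its formal charges are gone. C5 is now a quaternary carbon, and C3, bonded to sulfur, is a stereocentre drawn in one configuration.

Electronic energies in the gas phase, barriers from the complex of the two partners; both levels on geometries from B3LYP-D3(BJ)/def2-SVP. The two molecules first bind to a complex that lies 9.7 kcal/mol below them at B3LYP-D3(BJ)/def2-SVP; from the separated molecules the saddle point stands at 1.4 kcal/mol: the barriers here count from the complex, where the climb starts. The depth of the complex is no sharp number here: in a double-zeta basis close partners borrow each other's basis functions, and that lowers both the complex and the transition state by a few kcal/mol against the separated molecules. 11.1 kcal/mol at B3LYP-D3(BJ)/def2-SVP, 15.7 kcal/mol at ωB97M-V/def2-TZVP: this step's barrier moves by +4.6 kcal/mol between the two. The 667 steps of its class computed alike show +2.8 kcal/mol in the median for that change, eight of ten between +1.7 kcal/mol and +4.0 kcal/mol: this step lies over the upper end of that span. The barrier at B3LYP-D3(BJ)/def2-SVP with the class's median added came within 1.2 kcal/mol of the barrier at ωB97M-V/def2-TZVP in eight of ten or more of these steps: allow for as much on a next step of the class. This step's own sum, 13.9 kcal/mol, misses its barrier at ωB97M-V/def2-TZVP by 1.8 kcal/mol: more than the allowance; taken as it is, the barrier at B3LYP-D3(BJ)/def2-SVP misses that at ωB97M-V/def2-TZVP by 4.6 kcal/mol; this step is itself among the 667 steps counted.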